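The nitrile ylide `[CH:9]#[N+:2][CH2-:8]` has a single hydrogen on its carbon end C9 and two hydrogens on its methylene end C8, with N2 between them; N2 carries the formal positive charge and C8 the formal negative charge. The nitrile partner `CCC[C:6]#[N:4]` is butanenitrile, with a propyl group on C6 and nothing beyond the triple bond on N4. The product as drawn is `CCC[C:6]1=[N:4][CH2:8][N:2]=[CH:9]1`, a neutral five-membered ring of three carbon atoms and two nitrogen atoms. The step drawn here, read from left to right, is a 1,3-dipolar cycloaddition of a nitrile ylide to a nitrile. Two bonds are new on the product side: C9-C6 forms between the hydrogen-bearing end of the ylide and the nitrile carbon, and C8-N4 forms between the methylene end and the nitrile nitrogen. The drawing marks no bond as broken. C6-N4, a triple bond in the nitrile, stands as a double bond in the product, and so does C9-N2, a triple bond in the ylide. In the product, C8 is a methylene carbon flanked by N2 and N4. By reaction energy is meant the difference between the separate, relaxed molecules of the two sides; the energies are electronic, in the gas phase; both levels are run on one set of geometries, from B3LYP-D3(BJ)/def2-SVP. At B3LYP-D3(BJ)/def2-SVP this step's reaction energy is -59.9 kcal/mol; at B3LYP-D3(BJ)/def2-TZVP it is -54.0 kcal/mol; that is a shift of +5.9 kcal/mol. Among the 39 steps counted for this class, the same change of level shifts the reaction energy by +6.0 kcal/mol in the median, by +5.2 kcal/mol to +6.6 kcal/mol in eight of ten; this step is among those counted and lies inside that span. For a further step in this class, its reaction energy at B3LYP-D3(BJ)/def2-SVP plus 6.0 kcal/mol stands for the one at B3LYP-D3(BJ)/def2-TZVP; 0.8 kcal/mol is the margin, that span's farthest reach from its median; the margin tells how well the one level can stand in for the other in this class, not how accurate either is. This step by the rule: -59.9 kcal/mol plus 6.0 kcal/mol comes to -53.9 kcal/mol, where B3LYP-D3(BJ)/def2-TZVP gives -54.0 kcal/mol; the two values lie 0.1 kcal/mol apart, inside the margin.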